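In the diene `C=CC(=C)Br`, written with labels as `Br[C:8]([CH:3]=[CH2:5])=[CH2:1]`, the bromine atom sits on C8, an inner carbon of the four-carbon chain. C8 carries the methylene end C1 on one side and is joined to C3 on the other, and C3 carries the second methylene end, C5. In the partner `C=CC=O`, with labels `O=C[CH:2]=[CH2:6]`, the aldehyde group stands on C2, and C6 is an unsubstituted methylene end. The product `O=C[C@@H:2]1[CH2:6][CH2:5][CH:3]=[C:8](Br)[CH2:1]1` is a six-membered carbocycle in which C2, still bearing the aldehyde group, is bonded to C1, and C6 is bonded to C5. Two bonds therefore form, C1-C2 and C5-C6. Within the diene, C8-C1 drops to a single bond, C5-C3 drops to a single bond, and C3-C8 rises to a double bond, so that the bromine ends on a carbon of the ring's double bond. In the aldehyde partner, C6-C2 drops to a single bond.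

At the saddle point the reacting atoms form a ring of six atoms, with the diene s-cis and the approach endo. The saddle point and the minima on both sides of it were optimised at B3LYP-D3(BJ)/def2-SVP in the gas phase; every other level enters as a single point on those geometries. How high is the barrier of this step, and how far does the number differ when another level is applied to the same structures?

An energy needs a convention, and here barriers are counted from the separated molecules; unless something else is named they are given in electronic energy, in the gas phase, at B3LYP-D3(BJ)/def2-SVP.

The shifts come before the barriers themselves, beginning with the level that shares its basis set with the geometry's own. For this saddle point, set against B3LYP-D3(BJ)/def2-SVP, B3LYP/def2-SVP//B3LYP-D3(BJ)/def2-SVP raises the barrier, counted from the separated molecules, by 9.3 kcal/mol, both in electronic energy in the gas phase. With the other basis set under the same name, set against B3LYP-D3(BJ)/def2-SVP, B3LYP/6-31G(d)//B3LYP-D3(BJ)/def2-SVP raises the barrier, counted from the separated molecules, by 8.8 kcal/mol, both in electronic energy in the gas phase (this shift includes the effect of dropping the dispersion correction). Two levels with a triple-zeta basis set remain. For one of them, set against B3LYP-D3(BJ)/def2-SVP, M06-2X/def2-TZVP//B3LYP-D3(BJ)/def2-SVP raises the barrier, counted from the separated molecules, by 6.0 kcal/mol, both in electronic energy in the gas phase. For the other, set against B3LYP-D3(BJ)/def2-SVP, PBE0-D3(BJ)/def2-TZVP//B3LYP-D3(BJ)/def2-SVP raises the barrier, counted from the separated molecules, by 1.3 kcal/mol, both in electronic energy in the gas phase.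

What, then, are the barriers from which these differences are taken? At its own geometry level the step has a 10.2 kcal/mol barrier in electronic energy above the separated molecules at B3LYP-D3(BJ)/def2-SVP in the gas phase. The single point named next in the order above yields a 19.5 kcal/mol barrier in electronic energy above the separated molecules at B3LYP/def2-SVP//B3LYP-D3(BJ)/def2-SVP in the gas phase. Its companion returns a 19.0 kcal/mol barrier in electronic energy above the separated molecules at B3LYP/6-31G(d)//B3LYP-D3(BJ)/def2-SVP in the gas phase. The third single point leads to a 16.2 kcal/mol barrier in electronic energy above the separated molecules at M06-2X/def2-TZVP//B3LYP-D3(BJ)/def2-SVP in the gas phase. The remaining one comes out as an 11.5 kcal/mol barrier in electronic energy above the separated molecules at PBE0-D3(BJ)/def2-TZVP//B3LYP-D3(BJ)/def2-SVP in the gas phase.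

The energy of the ring product relative to the two starting molecules is the second quantity to follow through the same levels. The geometry's own level assigns the step a -46.6 kcal/mol reaction energy in electronic energy between the separate, relaxed molecules of the two sides at B3LYP-D3(BJ)/def2-SVP in the gas phase. The single points provide a -39.4 kcal/mol reaction energy in electronic energy between the separate, relaxed molecules of the two sides at B3LYP/def2-SVP//B3LYP-D3(BJ)/def2-SVP in the gas phase and a -39.3 kcal/mol reaction energy in electronic energy between the separate, relaxed molecules of the two sides at B3LYP/6-31G(d)//B3LYP-D3(BJ)/def2-SVP in the gas phase. The two remaining levels furnish a -45.2 kcal/mol reaction energy in electronic energy between the separate, relaxed molecules of the two sides at M06-2X/def2-TZVP//B3LYP-D3(BJ)/def2-SVP in the gas phase and a -50.3 kcal/mol reaction energy in electronic energy between the separate, relaxed molecules of the two sides at PBE0-D3(BJ)/def2-TZVP//B3LYP-D3(BJ)/def2-SVP in the gas phase.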